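To name the bonds that have to be made and broken, labelled atom by labelled atom, you need the reaction in front of you: `C[N+:4](C)([C:9]1([CH3:8])CCCC1)[O-:3]>>C1CC[C:9](=[CH2:8])C1.C[N:4](C)[OH:3]`. As drawn, from left to right, this step is a Cope elimination.

What do you have on the left? A single molecule, an amine oxide. Its nitrogen, N4, carries a formal positive charge and its oxygen, O3, a formal negative charge. N4 bears O3, two methyl groups and C9. And what is C9? It is a carbon of a saturated five-membered ring, and it has no hydrogen: its four bonds go to N4, to two ring carbons and to C8. C8 is a methyl carbon, and one of its three hydrogens is called H8 here. Now trace the way from O3 to H8: it runs through N4, then C9, then C8, all inside the one molecule.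

Which bonds change? H8-O3 forms. H8-C8 breaks. C9-N4 breaks. C8-C9 rises to a double bond. The other four ring carbons and the two methyl groups on N4 carry none of these changes.

What do you have on the right? Two molecules from one. The hydrocarbon is methylenecyclopentane: its new double bond stands outside the five-membered ring, with C8 now a methylene end and C9 free of nitrogen. The other molecule is dimethylhydroxylamine: O3 now bears the former H8, and N4 has lost its formal charge.

Counted from the reactant at its lowest located minimum: electronic energies, gas phase, geometries from B3LYP-D3(BJ)/def2-SVP throughout. This step's barrier reads 21.8 kcal/mol at B3LYP-D3(BJ)/def2-SVP and 23.8 kcal/mol at B3LYP-D3(BJ)/def2-TZVP, a move by +2.0 kcal/mol. Among the 58 steps of its class computed alike the median move is +2.9 kcal/mol; between +1.7 kcal/mol and +3.7 kcal/mol lie eight of ten: this step lies inside that span. Add the class's median to a barrier at B3LYP-D3(BJ)/def2-SVP: in eight of ten or more of these steps the sum lay within 1.2 kcal/mol of the barrier at B3LYP-D3(BJ)/def2-TZVP; on a next step of the class allow for as much. This step's own sum, 24.7 kcal/mol, misses its barrier at B3LYP-D3(BJ)/def2-TZVP by 0.9 kcal/mol: within the allowance. On the same geometries the more reliable ωB97M-V/def2-TZVP gives this step a barrier of 31.2 kcal/mol.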